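`O=[C:9]=[CH:1]F.CC(C)[CH:3]=[O:2]>>CC(C)[C@H:3]1[C@H:1](F)[C:9](=O)[O:2]1`

`CC(C)[CH:1]=[C:9]=O.CC(C)[CH:3]=[O:2]>>CC(C)[C@@H:1]1[C:9](=O)[O:2][C@H:3]1C(C)C`

Each of the two reactions drawn here, read from left to right, is a [2+2] cycloaddition of a ketene with a carbonyl compound to a beta-lactone.

The single change between the two structures is the group on C1: a fluorine atom in the fluoro member, an isopropyl group in the isopropyl member. C1 is a reacting atom, and the changed group sits directly on it. C1 gains a bond to C3. In each member the ketene is a short chain: C1 carries one hydrogen and the changed group and is doubly bonded to C9, and C9 is doubly bonded to its own oxygen. The partner is the same in both members, the aldehyde isobutyraldehyde. Its C3 carries one hydrogen and an isopropyl group, and it is doubly bonded to O2. That isopropyl group stays on C3 throughout and is common to both members.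

Two bonds form, C1-C3 and C9-O2. C1-C9 drops to a single bond, and C3-O2 drops to a single bond. No atom is lost. The product of each member is a four-membered lactone ring. Its ring path runs C1, C9, O2, C3 and back to C1, and C9 keeps its oxygen outside the ring as a carbonyl group.

The kind of energy and the medium stay the same throughout: electronic energy, in the gas phase; no structure is optimised anew for either level: the geometries are those of B3LYP-D3(BJ)/def2-SVP; the two barriers have one kind of zero: the separated molecules; two barriers that lie 1.0 kcal/mol or less apart count as too close to call.

At M06-2X/def2-TZVP the calculation gives 12.3 kcal/mol for the fluoro member and 23.6 kcal/mol for the isopropyl member: the two lie 11.3 kcal/mol apart, and the fluoro member has the lower barrier.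

For the fluoro member the barrier at ωB97M-V/def2-TZVP is 11.3 kcal/mol, for the isopropyl member it is 22.2 kcal/mol; between the two lies a gap of 10.9 kcal/mol, the fluoro member being the lower.

Set against M06-2X/def2-TZVP, ωB97M-V/def2-TZVP moves the fluoro member's barrier by -1.0 kcal/mol and the isopropyl member's by -1.4 kcal/mol; the gap between the two, counted as the isopropyl member's barrier less the fluoro member's, changes from +11.3 kcal/mol to +10.9 kcal/mol, by 0.4 kcal/mol.

Taking the counted pairs of the class together, 461 pairs of 357 reactions, the median size of a barrier's move is 1.0 kcal/mol, that of a gap's move 0.2 kcal/mol; 0.6 kcal/mol or less holds for eight of ten gaps; the order that is called at M06-2X/def2-TZVP, in 335 pairs, stands at ωB97M-V/def2-TZVP in 322, is turned round in none and is too close to call in 13; this pair is among those counted.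

When a further pair of the class is taken up, what the gap is at M06-2X/def2-TZVP serves as the estimate at ωB97M-V/def2-TZVP, and 0.6 kcal/mol is what eight of ten keep within; against a gap's 0.2 kcal/mol, a barrier's own median move is 1.0 kcal/mol: twice as much or more; none of these numbers says how accurate either level is.

This pair's own move of the gap, 0.4 kcal/mol, lies within the 0.6 kcal/mol of eight in ten; the order of the two holds, with the fluoro member the lower at M06-2X/def2-TZVP as at ωB97M-V/def2-TZVP.

How often such an estimate holds was counted on some computed cases of the class; for further cases it may hold less often.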